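As drawn, `O=[C:6]=[CH:1]Br` carries a bromine on C1, and C1 is joined to C6, the central carbon that also bears the oxygen. In `C1CO[CH:8]=[CH:5]C1` the double bond C8-C5 lies in a six-membered ring, with C8 bonded to the ring oxygen and C5 to a ring methylene group. The product `O=[C:6]1[C@@H:1](Br)[C@@H:5]2CCCO[C@H:8]12` has a four-membered ring fused to the six-membered one. Two bonds form, C1-C5 and C6-C8, and this places the carbonyl carbon beside the oxygen-bearing carbon.

The forecaster reasoned that the ring oxygen would make C5 the nucleophilic end of the double bond. It reasoned that C6 would be the electrophilic carbon of its partner, so that the polarity-matched pairing would join C5 to C6. The pairing asked about is the other one, and the forecaster expected the charge separation that eases such additions to be unavailable to it. The barrier should therefore lie above that of the matched orientation, in the forecaster's view. For the reaction energy, the forecaster argued that two pi bonds would be exchanged for two sigma bonds, and it expected the cost of the small fused ring to offset only part of that release.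

For everything that follows, the level is ωB97M-V/def2-TZVP//B3LYP-D3(BJ)/def2-SVP in the gas phase and the energies are given in electronic energy, unless something else is named; a barrier is counted from the separated molecules. The saddle point is reached with a barrier of 27.8 kcal/mol in electronic energy above the separated molecules at ωB97M-V/def2-TZVP//B3LYP-D3(BJ)/def2-SVP in the gas phase. The blind forecast of 24.0 kcal/mol for the barrier in electronic energy above the separated molecules at ωB97M-V/def2-TZVP//B3LYP-D3(BJ)/def2-SVP in the gas phase came out 3.8 kcal/mol too low. Across the whole step the calculation finds a -27.4 kcal/mol reaction energy in electronic energy between the separate, relaxed molecules of the two sides at ωB97M-V/def2-TZVP//B3LYP-D3(BJ)/def2-SVP in the gas phase. On this second quantity, the blind forecast of -35.0 kcal/mol for the reaction energy in electronic energy between the separate, relaxed molecules of the two sides at ωB97M-V/def2-TZVP//B3LYP-D3(BJ)/def2-SVP in the gas phase came out 7.6 kcal/mol too low.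

The same saddle point can be quoted in other kinds of energy. Zero-point energy is the vibrational energy that a molecule keeps even in its lowest vibrational state. As a first correction, going from electronic energy to electronic energy with zero-point energy at B3LYP-D3(BJ)/def2-SVP in the gas phase raises the barrier, counted from the separated molecules, by 1.1 kcal/mol. Next, going from electronic energy to enthalpy at B3LYP-D3(BJ)/def2-SVP in the gas phase moves the barrier, counted from the separated molecules, by 0.5 kcal/mol, which counts as about the same. The step to free energy is a different matter: going from electronic energy to free energy (harmonic, 1 atm) at B3LYP-D3(BJ)/def2-SVP in the gas phase raises the barrier, counted from the separated molecules, by 14.1 kcal/mol. With the other treatment of the low modes, going from electronic energy to free energy (low modes after Grimme, 1 atm) at B3LYP-D3(BJ)/def2-SVP in the gas phase raises the barrier, counted from the separated molecules, by 14.4 kcal/mol. Changing the standard state as well leads to a barrier of 40.3 kcal/mol in free energy (low modes after Grimme, 1 M) above the separated molecules at ωB97M-V/def2-TZVP//B3LYP-D3(BJ)/def2-SVP in the gas phase.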